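Start with what you can read off the drawing: `C=C[N:6]=[N+:5]=[N-:2].N#Cc1cccc([C:7]#[CH:3])c1>>C=C[n:6]1[n:5][n:2][cH:3][c:7]1-c1cccc(C#N)c1`. Which groups sit on the reacting atoms? N6 carries a vinyl group, C7 carries the aryl ring with its cyano group, C3 carries a hydrogen, and N2 is the bare end of the chain of three nitrogens. The step drawn here, read from left to right, is a 1,3-dipolar cycloaddition of an azide to an alkyne. Two new bonds form, N6-C7 and N2-C3. The product has a five-membered ring of three nitrogens and two carbons, and the vinyl group and the aryl ring stand on neighbouring ring atoms.

What would you forecast from this alone? The forecaster expected the cyano group to make the alkyne a better partner for the azide. It reasoned that the vinyl group should make the azide somewhat less reactive, and that the two effects should roughly offset. The forecaster reasoned that the neighbouring vinyl and aryl groups should add to the barrier. The forecaster also reasoned that trading two pi bonds for two sigma bonds should release energy, and that the new ring and its conjugation with the aryl group should add to it.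

So how high is the barrier? For the numbers that follow, the level is ωB97M-V/def2-TZVP//B3LYP-D3(BJ)/def2-SVP in the gas phase, the energies are given in electronic energy and a barrier is counted from the separated molecules, unless something else is named. The calculation finds a 19.8 kcal/mol barrier in electronic energy above the separated molecules at ωB97M-V/def2-TZVP//B3LYP-D3(BJ)/def2-SVP in the gas phase. The blind forecast of 26.0 kcal/mol for the barrier in electronic energy above the separated molecules at ωB97M-V/def2-TZVP//B3LYP-D3(BJ)/def2-SVP in the gas phase came out 6.2 kcal/mol too high.

Now change the kind of energy. What does zero-point energy do? You get a 20.2 kcal/mol barrier in electronic energy with zero-point energy above the separated molecules at ωB97M-V/def2-TZVP//B3LYP-D3(BJ)/def2-SVP in the gas phase. With enthalpy you have a 20.0 kcal/mol barrier in enthalpy above the separated molecules at ωB97M-V/def2-TZVP//B3LYP-D3(BJ)/def2-SVP in the gas phase. Turn to free energy, and the same saddle point stands at a 32.0 kcal/mol barrier in free energy (harmonic, 1 atm) above the separated molecules at ωB97M-V/def2-TZVP//B3LYP-D3(BJ)/def2-SVP in the gas phase. A new treatment of the low modes brings a 33.4 kcal/mol barrier in free energy (low modes after Grimme, 1 atm) above the separated molecules at ωB97M-V/def2-TZVP//B3LYP-D3(BJ)/def2-SVP in the gas phase. The standard state of a free energy for dissolved species is the reference concentration at which every species is taken to stand, a fixed amount of substance per litre. On that footing you read a 31.5 kcal/mol barrier in free energy (low modes after Grimme, 1 M) above the separated molecules at ωB97M-V/def2-TZVP//B3LYP-D3(BJ)/def2-SVP in the gas phase. The harmonic counterpart is a 30.1 kcal/mol barrier in free energy (harmonic, 1 M) above the separated molecules at ωB97M-V/def2-TZVP//B3LYP-D3(BJ)/def2-SVP in the gas phase.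

From where do you count? The two partners also form a complex at the reactant end of the path, and that minimum gives a 24.2 kcal/mol barrier in electronic energy above the complex of the two partners at ωB97M-V/def2-TZVP//B3LYP-D3(BJ)/def2-SVP in the gas phase. The same zero yields a 25.6 kcal/mol barrier in free energy (low modes after Grimme, 1 M) above the complex of the two partners at ωB97M-V/def2-TZVP//B3LYP-D3(BJ)/def2-SVP in the gas phase. Counted from the complex of the two partners the barrier in electronic energy at B3LYP-D3(BJ)/def2-SVP in the gas phase is 5.8 kcal/mol higher than counted from the separated molecules. One caution: in a basis of this size each partner borrows the other's basis functions once the two are close, which lowers the complex and the transition state by a few kcal/mol against the separated molecules (basis-set superposition).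

Where does the step lead? The path has a reaction energy of -63.9 kcal/mol in electronic energy between the minima at the two ends of the path at B3LYP-D3(BJ)/def2-SVP in the gas phase. The step shows a reaction energy of -66.0 kcal/mol in electronic energy between the minima at the two ends of the path at ωB97M-V/def2-TZVP//B3LYP-D3(BJ)/def2-SVP in the gas phase. The calculation adds a reaction energy of -70.4 kcal/mol in electronic energy between the separate, relaxed molecules of the two sides at ωB97M-V/def2-TZVP//B3LYP-D3(BJ)/def2-SVP in the gas phase. The blind forecast of -62.0 kcal/mol for the reaction energy in electronic energy between the separate, relaxed molecules of the two sides at ωB97M-V/def2-TZVP//B3LYP-D3(BJ)/def2-SVP in the gas phase came out 8.4 kcal/mol too high.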